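What the forecaster could see was the drawing of the reaction, the list of bonds that change and the kind of energy asked for; what it could not see was any number from the calculation. The drawing is `C[C@H](c1ccccc1)[N@@H+:1](Cc1ccn(-c2ccccc2)n1)[C@:8](Oc1ccccc1)(OC(C)(C)C)[O-:4].c1c[nH:5][c:9](=[O:3])cc1>>C(c1nn(cc1)-c1ccccc1)[N:1]([C@H](C)c1ccccc1)[C@@:8](OC(C)(C)C)(Oc1ccccc1)[OH:4].c1c[n:5][c:9]([OH:3])cc1`. The step is a proton relay by way of 2-pyridone which converts a zwitterionic tetrahedral adduct into the neutral one.

Read the two molecules on the left. In the substrate the central carbon C8 carries a phenoxy group, a tert-butoxy group, the negatively charged oxygen O4 and the positively charged nitrogen N1. That nitrogen bears H1, a carbon with a methyl and a phenyl group, and a methylene joined to a five-membered ring with two adjacent nitrogens. The pyridone is a six-membered ring in which N5 bears H5 and stands next to C9, the carbon that carries O3. The drawing has O4-H5 and H1-O3 forming, while N1-H1 and N5-H5 break. In the products C8 carries a hydroxyl group and N1 is neutral, and on the other molecule O3 bears H1 while N5 has no hydrogen.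

The forecaster pictured both protons moving in one concerted act. It reasoned that charge separation in the substrate should be costly in the gas phase. The forecaster judged that neutralising it should release a large amount of energy, well beyond the supposed cost of moving the pyridone to what it mistook for the less favoured tautomer (in the gas phase the hydroxy form is in fact slightly favoured). It concluded that so strongly downhill a step should have a low barrier, paid mainly in electronic energy.

The forecaster then turned to the two protons. It assumed that the groups on C8 would weaken O4 somewhat. It argued that O4 should be the strongest base present, and that the N5-H5 bond should be fairly acidic. It reasoned that H5 should move first, and that H1 should follow. The forecaster judged that the strong energy release should give an early transition state. It expected H5 there to lie slightly closer to N5 than to O4, with N5-H5 clearly stretched and O4-H5 forming.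

For the energies, numbers mean gas-phase free energy (Grimme's treatment of low modes, at 298 K and 1 atm), counted from the starting minimum; in that minimum the molecules form a single complex. The origin of both geometries and energies is a neural network potential, OrbMol v2. The calculation arrives at a barrier that comes to 5.1 kcal/mol. The blind forecast of 4.0 kcal/mol for the barrier turned out 1.1 kcal/mol too low. Next comes a reaction energy that comes to 0.5 kcal/mol between the path's two minima, the products lying together as one complex. At this level, and between these minima, the forecast of a strongly downhill step did not hold. A single arrangement and conformer of the partners was followed, and a lower one is not ruled out.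

Now the bonds themselves. For how far each one has changed, GFN2-xTB gave the bond orders, of Wiberg's kind. Take the proton on the substrate nitrogen, with N1-H1 measuring 1.04 Å at the reactant end of the path and N1-H1 measuring 1.11 Å in the transition structure. Its partner on the pyridone oxygen has H1-O3 at 1.47 Å at the saddle point and H1-O3 measuring 0.99 Å at the product end of the path. The saddle point gives these two bonds N1-H1 with a bond order of 0.68 in the transition structure and H1-O3 with a bond order of 0.21. The carbon-oxygen bonds at C8 and C9 appear there as C8-O4 with a bond order of 1.12 and O3-C9 with a bond order of 1.37.

That leaves the proton H5, whose two bonds carry N5-H5 with a bond order of 0.29 and O4-H5 with a bond order of 0.56. On the pyridone side the geometries give N5-H5 measuring 1.04 Å at the path's start and N5-H5 measuring 1.42 Å in the transition structure. The forecast of 1.20 Å for N5-H5 was 0.22 Å too short. On the substrate side the optimised structures have an O4-H5 length of 0.99 Å at the path's end and O4-H5 measuring 1.11 Å at the transition state. The forecast of 1.32 Å for O4-H5 lay 0.21 Å too long. The potential aims to copy ωB97M-V/def2-TZVPD. The energy of the saddle point was lowered by three tenths of a kcal/mol, a correction fitted to DFT on steps of this kind.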